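Bonds to make and break, read off `C[C:4](Br)=[CH2:5].Fc1c(F)c(F)c([C:9](=[O:2])[O:6][OH:8])c(F)c1F>>C[C@@:4]1(Br)[CH2:5][O:8]1.Fc1c(F)c(F)c([C:9]([OH:2])=[O:6])c(F)c1F`: C5-O8, C4-O8 and H8-O2 form, O8-H8 and O8-O6 break. The step drawn here, read from left to right, is an epoxidation of an alkene by a peracid (the Prilezhaev reaction).

Left side, the alkene: `[CH2:5]=[C:4](C)Br`, three carbons in all, with the double bond C5-C4 running from a methylene end, C5, to C4. C4 carries the bromine and the methyl group, and C5 carries two hydrogens. The peracid is `[O:2]=[C:9]([O:6][OH:8])c1c(F)c(F)c(F)c(F)c1F`: a benzene ring with five fluorines, and on the sixth ring carbon sits the carbonyl carbon C9. C9 is double-bonded to O2 and single-bonded to O6; O6 is bonded to O8, and O8 carries H8.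

Right side: `C[C@@:4]1(Br)[CH2:5][O:8]1` is the epoxide, a three-membered ring of two carbons and one oxygen. Its oxygen is O8, which passes from O6 to the two alkene carbons, and C5-C4 drops to a single bond. C4 now has four different partners (bromine, the methyl group, C5 and O8), and the drawing gives it one definite configuration. The other product is `[O:6]=[C:9]([OH:2])c1c(F)c(F)c(F)c(F)c1F`, pentafluorobenzoic acid. H8 passes from O8 to O2, so O2 is the hydroxyl oxygen on C9. C9-O2 drops to a single bond and O6-C9 rises to a double bond, which makes O6 the carbonyl oxygen of the acid.

Only the level of the energy changes: the geometries are those of B3LYP-D3(BJ)/def2-SVP; by reaction energy is meant the difference between the separate, relaxed molecules of the two sides; the comparison is of electronic energies in the gas phase. For this step the calculation gives a reaction energy of -54.5 kcal/mol at M06-2X/def2-TZVP and of -51.4 kcal/mol at ωB97M-V/def2-TZVP; the shift is +3.1 kcal/mol. Among the 503 steps counted for this class, the same change of level shifts the reaction energy by +3.1 kcal/mol in the median, by +2.5 kcal/mol to +3.8 kcal/mol in eight of ten; this step is among those counted and lies inside that span. As to a further step of the class, the estimate of the reaction energy at ωB97M-V/def2-TZVP is the value at M06-2X/def2-TZVP plus 3.1 kcal/mol; the margin is 0.7 kcal/mol (how far the span above reaches from its median); what the margin covers is the shift's spread among the counted steps, not the error of either level. On this step -54.5 kcal/mol plus 3.1 kcal/mol gives -51.4 kcal/mol, which is the value computed at ωB97M-V/def2-TZVP to the tenth.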